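`O=c1o[cH:6][c:5](C(F)(F)F)[cH:8][cH:3]1.C[C:7]#[C:9]C(F)(F)F`

Two bonds have to be made here, C3-C9 and C6-C7, and the drawing shows none that breaks. Keep your eye on the labels as you read the reaction: `O=c1o[cH:6][c:5](C(F)(F)F)[cH:8][cH:3]1.C[C:7]#[C:9]C(F)(F)F>>C[C:7]1=[C:9](C(F)(F)F)[C@@H:3]2C(=O)O[C@H:6]1[C:5](C(F)(F)F)=[CH:8]2`.

The step drawn here, read from left to right, is a Diels-Alder reaction of a 2-pyrone with an alkyne.

Take the left-hand partner, `O=c1[cH:3][cH:8][c:5](C(F)(F)F)[cH:6]o1`, atom by atom. It is a six-membered ring with one oxygen in it and a carbonyl carbon beside that oxygen. C6 is bound to the ring oxygen, and C3 is bound to the carbonyl carbon. C5 and C8 link these two atoms on one side of the ring; the ring oxygen and the carbonyl carbon link them on the other. C5 carries a trifluoromethyl group, and C3, C6 and C8 each carry a hydrogen. Now take the other partner, `C[C:7]#[C:9]C(F)(F)F`. Its triple bond is C9-C7, with a methyl group on C7 and a trifluoromethyl group on C9.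

Look next at the product, `C[C:7]1=[C:9](C(F)(F)F)[C@H:3]2[CH:8]=[C:5](C(F)(F)F)[C@@H:6]1OC2=O`. The carbonyl carbon and the ring oxygen now form a bridge between C3 and C6. C7 keeps its methyl group, C9 keeps its trifluoromethyl group, and C5 keeps its own. The drawing rewrites the remaining bonds: C8-C5 rises to a double bond, and C3-C8 and C5-C6 each drop to a single bond. C9-C7 is drawn as a double bond in the product. Everything so far you can read off the drawing, with no calculation at all.

Now for the numbers, and two conventions come with them. What follows is electronic energy at B3LYP-D3(BJ)/def2-SVP in the gas phase wherever nothing else is named, with each barrier counted from the complex of the two partners. By bond order is meant the Wiberg bond order in the IAO basis.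

Put your eye on C3 and C9, and on C6 and C7. In the calculation, at 4% of the stretch of the path in which the bonds change the electronic energy at B3LYP-D3(BJ)/def2-SVP in the gas phase is 15.0 kcal/mol above the complex of the two partners, with C3-C9 at 2.60 Å (bond order 0.06), C6-C7 at 2.66 Å (0.05).

Where does the transition state lie? The transition state lies at 41% of the stretch of the path in which the bonds change.

How high does it stand? The computed climb comes to a 24.1 kcal/mol barrier in electronic energy above the complex of the two partners at B3LYP-D3(BJ)/def2-SVP in the gas phase. Beside it stands a 26.7 kcal/mol barrier in electronic energy above the complex of the two partners at ωB97M-V/def2-TZVP//B3LYP-D3(BJ)/def2-SVP in the gas phase.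

And how far have the two forming bonds come at that point? The two forming bonds have made 32% of their change in bond order at the transition state, on average: by that measure (under 40% early, over 60% late) it is early; where it lies on the way, in per cent of the stretch, is another measure.

For the path as a whole, the path has a single stage.

What do C3-C9 and C6-C7 look like toward the close of the stretch? At 96% of the stretch of the path in which the bonds change the electronic energy at B3LYP-D3(BJ)/def2-SVP in the gas phase is 16.7 kcal/mol below the complex of the two partners, with C3-C9 at 1.68 Å (bond order 0.89), C6-C7 at 1.62 Å (0.92).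

At 96% of that stretch the path is not yet at its end: the energy there lies 16.9 kcal/mol above the minimum at the product end of the path. The calculation gives a reaction energy of -33.6 kcal/mol in electronic energy between the minima at the two ends of the path at B3LYP-D3(BJ)/def2-SVP in the gas phase.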